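To get from the left side to the right side of `CC(C)/[CH:3]=[S+:8]/[O-:2].CC(C)(C)[C:7]#[CH:5]>>CC(C)[C@H:3]1[S:8][O:2][C:7](C(C)(C)C)=[CH:5]1`, C3-C5 and O2-C7 have to be made, but what has to be broken, and what happens at each reacting atom?

As drawn, from left to right, this step is a 1,3-dipolar cycloaddition of a sulfine (a thiocarbonyl oxide) to an alkyne.

Take the two molecules one at a time. The sulfine `CC(C)/[CH:3]=[S+:8]/[O-:2]` is a chain of three atoms, C3, S8 and O2. C3 carries one hydrogen and an isopropyl group and is doubly bonded to S8. S8 bears a formal positive charge, and O2, singly bonded to S8, bears a formal negative charge. The alkyne `CC(C)(C)[C:7]#[CH:5]` has a triple bond between C7 and C5. C5 is the terminal carbon, with one hydrogen, and C7 carries a tert-butyl group.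

The two ends of the chain, C3 and O2, are the atoms that take up the new bonds. C3-C5 forms at the hydrogen-bearing end of the alkyne, and O2-C7 forms at the carbon with the tert-butyl group. Nothing has to be broken outright, and every atom on the left stands on the right. What changes is bond order: C3-S8 drops to a single bond, and C5-C7 drops from a triple to a double bond. S8-O2 is drawn single on both sides of the arrow. At the saddle point the reacting atoms form a ring of five atoms.

The product `CC(C)[C@H:3]1[S:8][O:2][C:7](C(C)(C)C)=[CH:5]1` holds a new five-membered ring of sulfur, oxygen and three carbons. The formal charges are gone from S8 and O2. C3 is now a stereocentre, drawn with one configuration, and C7 bears the tert-butyl group and O2.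

Both barriers are electronic energies in the gas phase, counted from the separated molecules, on geometries from B3LYP-D3(BJ)/def2-SVP. Between M06-2X/def2-TZVP and ωB97M-V/def2-TZVP this step's barrier moves by 0.0 kcal/mol: from 19.9 kcal/mol to 19.9 kcal/mol. In its class, 511 steps computed alike, the same change comes to -0.5 kcal/mol in the median and to between -1.1 kcal/mol and +0.2 kcal/mol in eight of ten: this step lies inside that span. Between M06-2X/def2-TZVP and ωB97M-V/def2-TZVP the class's median move is small, -0.5 kcal/mol: on a next step of this class computed alike it is the allowance that counts: 0.7 kcal/mol around the barrier at M06-2X/def2-TZVP with the median added, as in eight of ten or more of these steps. Held against this step: the sum, 19.4 kcal/mol, lies 0.5 kcal/mol from the barrier at ωB97M-V/def2-TZVP, 19.9 kcal/mol: inside the allowance.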